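`C/[CH:3]=[N+:4](/C)[O-:5].FC(F)(F)OC[C:6]#[CH:1]>>C[C@H:3]1[N:4](C)[O:5][C:6](COC(F)(F)F)=[CH:1]1`

`C=C/[CH:3]=[N+:4](/C)[O-:5].FC(F)(F)OC[C:6]#[CH:1]>>C=C[C@@H:3]1[N:4](C)[O:5][C:6](COC(F)(F)F)=[CH:1]1`

Each of the two reactions drawn here, read from left to right, is a 1,3-dipolar cycloaddition of a nitrone to an alkyne.

The methyl member and the vinyl member differ at one position, the group on C3 of the nitrone: a methyl group in the methyl member, a vinyl group in the vinyl member. The rest of the two drawings is alike. Each nitrone has a double bond between C3 and N4, a formal positive charge on N4, a methyl group on N4, and O5 bound to N4 with a formal negative charge. C3 also carries one hydrogen. The alkyne partner is common to both reactions: its triple bond joins the terminal carbon C1, which bears hydrogen, to C6, which bears a methylene group linked through oxygen to a trifluoromethyl group. Two bonds form, C3-C1 and O5-C6, and no bond breaks as drawn. C3-N4 drops to a single bond, and the C1-C6 triple bond becomes a double bond. The changed group sits directly on C3, an atom that gains a bond, and the vinyl group's own double bond stands unchanged in the product. Each product is a neutral ring of five atoms, C3, N4, O5, C6 and C1, with a double bond between C1 and C6 and the changed group still on C3.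

Which barrier is the lower is said only for gaps over 1.0 kcal/mol; both levels use one set of geometries, optimised at B3LYP-D3(BJ)/def2-SVP; the zero of both barriers is the separated molecules; the barriers are given in electronic energy, in the gas phase. The methyl member's barrier stands at 12.0 kcal/mol and the vinyl member's at 14.4 kcal/mol at B3LYP/def2-SVP; the methyl member's is the lower by 2.4 kcal/mol. The barriers at B3LYP-D3(BJ)/def2-SVP are 5.2 kcal/mol for the methyl member and 7.4 kcal/mol for the vinyl member; between the two lies a gap of 2.2 kcal/mol, the methyl member being the lower. From B3LYP/def2-SVP to B3LYP-D3(BJ)/def2-SVP the methyl member's barrier moves by -6.8 kcal/mol and the vinyl member's by -7.0 kcal/mol: the gap (the vinyl member's barrier less the methyl member's) goes from +2.4 kcal/mol to +2.2 kcal/mol and so moves by 0.2 kcal/mol. With 266 pairs of 274 reactions of this class counted, the sizes of the moves have these medians: 7.4 kcal/mol for a barrier, 0.6 kcal/mol for a gap; for eight of ten gaps the move is 1.1 kcal/mol or less; the order that is called at B3LYP/def2-SVP, in 181 pairs, stands at B3LYP-D3(BJ)/def2-SVP in 157, is turned round in 2 and is too close to call in 22; this pair is among those counted. For a further pair of this class, the gap at B3LYP/def2-SVP carries over to B3LYP-D3(BJ)/def2-SVP as it is, within 1.1 kcal/mol in eight cases of ten; a barrier by itself moves by 7.4 kcal/mol in the median, at least twice as far as a gap (0.6 kcal/mol); these numbers leave aside how near either level comes to the truth. For this pair the gap's move is 0.2 kcal/mol: within the 1.1 kcal/mol that covers eight cases of ten; the pair's order holds: the methyl member has the lower barrier at B3LYP/def2-SVP and at B3LYP-D3(BJ)/def2-SVP.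

How often such an estimate holds was counted on some computed cases of the class; for further cases it may hold less often.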